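`C[C:9](C)=[CH:1][C-:8]=[NH2+:3]`

C9-H1 forms and C1-H1 breaks. That is the core of it: one hydrogen, H1, moves from C1 to the carbon next door, C9. I write the step out to keep the labels straight: `C[C:9](C)=[CH:1][C-:8]=[NH2+:3]>>C[CH:9](C)[C:1]#[C:8][NH2:3]`.

I start from `C[C:9](C)=[CH:1][C-:8]=[NH2+:3]`. C9 carries two methyl groups and is drawn with a double bond to C1. C1 holds H1 and is linked to C8. C8 is drawn with a negative formal charge, N3 with a positive one, and a double bond joins them. Now the product, `C[CH:9](C)[C:1]#[C:8][NH2:3]`. C9 has four single bonds there, the former H1 among them. C9-C1 drops to a single bond. C1 and C8 are drawn with a triple bond between them. C8-N3 drops to a single bond, N3 is a plain amino nitrogen, and the formal charges are gone.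

What does the saddle point look like? H1 leaves C1 and arrives at C9, and these two carbons are bonded to each other. At the saddle point C1, C9 and H1 therefore make a ring of three atoms. C8 and N3 stand outside that ring, and bonding changes there as well.

Now the energies. A convention comes before any number: unless something else is named, an energy here is an electronic energy at B3LYP-D3(BJ)/def2-SVP in the gas phase, and a barrier is counted from the minimum at the reactant end of the path.

How high is the climb for this hydrogen shift? For the geometry's own level the calculation gives a barrier of 53.6 kcal/mol in electronic energy above the minimum at the reactant end of the path at B3LYP-D3(BJ)/def2-SVP in the gas phase. Where does the path end? At the product side I find a -6.3 kcal/mol reaction energy in electronic energy between the minima at the two ends of the path at B3LYP-D3(BJ)/def2-SVP in the gas phase.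

All geometries stay as optimised from here on. What does the dispersion term do? With the term left out the result is a barrier of 53.3 kcal/mol in electronic energy above the minimum at the reactant end of the path at B3LYP/def2-SVP//B3LYP-D3(BJ)/def2-SVP in the gas phase. Stated as a shift, at B3LYP-D3(BJ)/def2-SVP, in electronic energy, the D3(BJ) dispersion term moves the barrier, counted from the minimum at the reactant end of the path, by 0.3 kcal/mol, which counts as about the same. The ends of the path are then separated by a -6.9 kcal/mol reaction energy in electronic energy between the minima at the two ends of the path at B3LYP/def2-SVP//B3LYP-D3(BJ)/def2-SVP in the gas phase.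

Next level in line. The single points yield a barrier of 55.3 kcal/mol in electronic energy above the minimum at the reactant end of the path at M06-2X/def2-TZVP//B3LYP-D3(BJ)/def2-SVP in the gas phase. Against the starting level, in electronic energy in the gas phase, the change from B3LYP-D3(BJ)/def2-SVP to M06-2X/def2-TZVP//B3LYP-D3(BJ)/def2-SVP raises the barrier, counted from the minimum at the reactant end of the path, by 1.7 kcal/mol. The reaction energy comes out as a -11.0 kcal/mol reaction energy in electronic energy between the minima at the two ends of the path at M06-2X/def2-TZVP//B3LYP-D3(BJ)/def2-SVP in the gas phase.

One level is left. What does it make of the same hydrogen shift? Here the computed value is a barrier of 56.4 kcal/mol in electronic energy above the minimum at the reactant end of the path at ωB97M-V/def2-TZVP//B3LYP-D3(BJ)/def2-SVP in the gas phase. For the two ends I note a -7.4 kcal/mol reaction energy in electronic energy between the minima at the two ends of the path at ωB97M-V/def2-TZVP//B3LYP-D3(BJ)/def2-SVP in the gas phase. And the shift: in electronic energy in the gas phase, the change from B3LYP-D3(BJ)/def2-SVP to ωB97M-V/def2-TZVP//B3LYP-D3(BJ)/def2-SVP raises the barrier, counted from the minimum at the reactant end of the path, by 2.8 kcal/mol.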